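Every bond stays in place across this step, and one drawing serves both ends: `o1c2cc(C(Nc3cnccn3)=O)cc(c2cc1C)Oc1c[n:5][c:2]([C:6]([N:4]2[CH2:1]C(O)(C)[CH2:7]2)=[O:3])cn1`. The moving part is C6-N4, which joins a carbonyl carbon on a pyrazine ring to the nitrogen of a four-membered ring whose far carbon carries a hydroxyl and a methyl group. The motion is a turn around the bond from carbon to nitrogen of a tertiary amide. The drawing makes C1 and C7 equivalent: the two ends differ only in how the rest is folded. The origin of energies and geometries is OrbMol v2, which is a neural network potential.

The forecaster saw a note on the starting form, the drawing and the kind of step, and no number. It took C1 and C7 for the two methylenes of a nearly symmetric azetidine, and so pictured a near-symmetric exchange over one main saddle between ends almost equal in energy. The cost, it reasoned, lay mainly in losing the donation of the nitrogen lone pair into the carbonyl, and the electron-poor pyrazine ring made C6 more demanding and pushed the barrier up a little. Against that, the aryl ring could partly compensate once the amide resonance was broken, while the tied-back azetidine left little strain to release at the saddle. The strained nitrogen pyramidalized readily, which helped the twisted geometry, and the gas phase offered nothing to favour the polar planar form, so the forecaster kept its figure down. At the saddle it pictured N4 pyramidal, with the lone pair roughly in the carbonyl plane and the axis stretched almost to a single bond.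

Gas-phase electronic energy is meant, counted from the starting form, if nothing else is said. The computation shows a barrier of 12.0 kcal/mol in electronic energy and a barrier of 12.4 kcal/mol in free energy (298 K, one atmosphere, low modes after Grimme). A single starting conformer stands behind the barrier. For the barrier in electronic energy the forecast was 15.0 kcal/mol, 3.0 kcal/mol too high. The end minus the start comes to -0.1 kcal/mol in electronic energy, and the two count as level. In free energy at 298 K the end lies at -0.1 kcal/mol against the start. OrbMol v2 approximates ωB97M-V in def2-TZVPD.

C1 and C7 trade places: C1 is on the side of O3 in the starting form, C7 in the final form. At the top of the barrier the torsion O3-C6-N4-C1 comes to 51°; it is about -15° in the starting form and about 145° in the final form. The dihedral angle O3-C6-N4-C7 reads -51° at the top of the barrier, against about -145° in the starting form and about 15° in the final form. At the top of the barrier both groups on N4 lean toward O3, one on each face of the carbonyl plane. The sum of the three bond angles at N4 is 345° in the starting form, about 320° at the top of the barrier and 345° in the final form. In the starting form C6-N4 is 1.36 Å, at the top of the barrier 1.44 Å, in the final form 1.36 Å. The forecast of 1.44 Å for the axis at the saddle point met the computed value. C6-O3 goes from 1.21 Å in the starting form to 1.20 Å at the top of the barrier and to 1.21 Å in the final form. C6-C2 stays at 1.50 Å throughout. A turn about C2-C6 comes with the motion. The departure from flat about C2-C6 goes from about 45° through about 0° at the top of the barrier to about 45°. Only one of the two ways over the top was calculated.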